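What does one group on the end nitrogen of an azide change in the step that closes a triazole ring? The vinyl member is drawn as `C=C[N:9]=[N+:4]=[N-:6].c1cc([C:2]#[CH:1])co1>>C=C[n:9]1[n:4][n:6][cH:1][c:2]1-c1ccoc1`. Its azide is `C=C[N:9]=[N+:4]=[N-:6]` and its partner is `[CH:1]#[C:2]c1ccoc1`. The ethyl member keeps that partner, carries `CC[N:9]=[N+:4]=[N-:6]` in place of the vinyl azide and ends in `CC[n:9]1[n:4][n:6][cH:1][c:2]1-c1ccoc1`. Two bonds form in each member: N9-C2 and N6-C1. C2 is the alkyne carbon that bears the furan ring, and C1 is the one that bears hydrogen. The product carries a five-membered ring of three nitrogens and two carbons. The varied group stands directly on N9, an atom that gains a bond. In the vinyl member the carbon on N9 carries a carbon-carbon double bond, and in the ethyl member both carbons of the group are saturated.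

How high is the barrier in each member? Does a group on N9 touch N9-C2 alone, or also N6-C1 at the other end of the azide? How evenly do the two new bonds change, and where does the step end?

Energies are given in electronic energy at ωB97M-V/def2-TZVP//B3LYP-D3(BJ)/def2-SVP in the gas phase and a barrier is counted from the separated molecules, unless something else is named. Setting the vinyl group against the ethyl group, from the vinyl member to the ethyl member the barrier in electronic energy above the separated molecules at ωB97M-V/def2-TZVP//B3LYP-D3(BJ)/def2-SVP in the gas phase goes down by 1.1 kcal/mol, from 20.2 kcal/mol to 19.1 kcal/mol.

Now the transition states. The bond orders are of Wiberg's kind, in the IAO basis, at B3LYP-D3(BJ)/def2-SVP. The inquiry starts at N9-C2, the bond on the substituted atom, and then passes to N6-C1. How much of its change in bond order has each bond made in the two members? The two members are about the same in the mean share of their change in bond order that the two forming bonds have made, the share of its change in bond order that N9-C2 has made and the share of its change in bond order that N6-C1 has made, all at the transition state. Bond against bond, at the transition state of the ethyl member, N6-C1 and N9-C2 are about equally far along. How evenly do the two bonds change across the pair? The synchronicity at the transition state of the vinyl member, 0.85, is smaller than that at the transition state of the ethyl member, 0.94. Placed on the path from the separated molecules to the product, the transition state is early in both members.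

Both members end in a triazole ring with the furan ring on C2 and the varied group on N9. What energy does each member reach at that end of the step? The reaction energy in electronic energy between the separate, relaxed molecules of the two sides at ωB97M-V/def2-TZVP//B3LYP-D3(BJ)/def2-SVP in the gas phase for the ethyl member, -74.5 kcal/mol, is lower than that for the vinyl member, -70.7 kcal/mol. For the level of the geometries, the barrier in electronic energy above the separated molecules at B3LYP-D3(BJ)/def2-SVP in the gas phase for the vinyl member, 13.8 kcal/mol, and that for the ethyl member, 13.6 kcal/mol, are about the same.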